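`C[N+:3]([C-:4](c1c(F)c(F)c(F)c(F)c1F)[CH:7]=[CH2:5])=[CH2:1]>>C[N:3]1[C:4](c2c(F)c(F)c(F)c(F)c2F)=[CH:7][CH2:5][CH2:1]1`

`C[N+:3]([C-:4](c1ccccc1F)[CH:7]=[CH2:5])=[CH2:1]>>C[N:3]1[C:4](c2ccccc2F)=[CH:7][CH2:5][CH2:1]1`

The pair shown is made of two reactions of a single class: from left to right as drawn, a 1,5-electrocyclisation of a C-vinyl azomethine ylide each time.

Same in both members: the reacting skeleton, a chain that runs C1, N3, C4, C7, C5, with a methylene group at each end. Left-hand side, each time: the open-chain ylide, with a formal plus on N3, a formal minus on C4, C1 double-bonded to N3 and C5 double-bonded to C7. Right-hand side, each time: a neutral molecule built on a five-membered ring with one nitrogen in it. That ring runs N3, C4, C7, C5, C1 and closes through C1-C5, the one new bond. N3-C1 drops to a single bond, C7-C5 drops to a single bond, and C4-C7 rises to a double bond. Both formal charges are gone.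

The one thing that changes between members is the aryl group on C4. The pentafluorophenyl member has fluorine on all five free positions of that aryl ring. The 2-fluorophenyl member has a single fluorine, on a ring carbon next to the point of attachment, and hydrogen on the other four. On the left-hand side the group sits directly on the carbon with the formal minus; on the right-hand side it sits on a ring carbon double-bonded to C7. So it stands right on an atom whose bonds change. Neither end of C1-C5 carries it: C7 stands between C4 and C5, and N3 between C4 and C1.

The four reaction energies are electronic energies, computed at B3LYP-D3(BJ)/def2-SVP; right-hand side less left-hand side, taken between the reactant and the product, each at its lowest located minimum: that is either member's reaction energy; the same structures, those optimised in the gas phase, are used in both media; which member has the lower, that is the more negative, reaction energy is said only for differences above 1.0 kcal/mol.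

The pentafluorophenyl member's reaction energy in the gas phase amounts to -35.5 kcal/mol, the 2-fluorophenyl member's to -36.6 kcal/mol; the two differ by 1.1 kcal/mol, with the 2-fluorophenyl member the lower.

The reaction energies in a conductor-like polarizable continuum model of toluene are -34.5 kcal/mol (the pentafluorophenyl member) and -36.1 kcal/mol (the 2-fluorophenyl member): the 2-fluorophenyl member is lower in reaction energy by 1.6 kcal/mol.

The difference, the 2-fluorophenyl member's reaction energy less the pentafluorophenyl member's, is what a formal exchange would cost or give: the 2-fluorophenyl member's reaction forwards together with the pentafluorophenyl member's backwards.

As the medium changes, the pentafluorophenyl member's reaction energy shifts by +1.0 kcal/mol, the 2-fluorophenyl member's by +0.5 kcal/mol; the difference between the two changes by 0.5 kcal/mol, from -1.1 kcal/mol to -1.6 kcal/mol.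

For this class the count runs over 122 pairs, which draw on 78 reactions: a pair's difference changes by a median of 0.4 kcal/mol, against 0.9 kcal/mol for a reaction energy alone, both as sizes; in eight pairs out of ten the change is 0.7 kcal/mol or less; for the 107 pairs that can be ranked in the gas phase, the ranking in the conductor-like model of toluene is the same in 100, reversed in none and too close to call in 7; this pair is part of that count.

On a further pair from this class, take the difference in the conductor-like model of toluene to be its value in the gas phase: within 0.7 kcal/mol of that value eight times out of ten; the lower member stays the lower in 100 of 107 pairs that can be ranked; single reaction energies are shifted at least twice as much, 0.9 kcal/mol against 0.4 kcal/mol in the median; the accuracy of the continuum model is not what these counts test.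

Carried over unchanged, this pair's difference would be off by 0.5 kcal/mol, within the 0.7 kcal/mol allowed; the 2-fluorophenyl member stays the lower member, in the gas phase and in the conductor-like model of toluene.

How often such an estimate holds was counted on some computed cases of the class; for further cases it may hold less often.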